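`C[C:4](C(F)F)=[CH2:2].Clc1ccc([C:10](=[O:3])[O:8][OH:9])cc1>>C[C@@:4]1(C(F)F)[CH2:2][O:9]1.Clc1ccc([C:10]([OH:3])=[O:8])cc1`

`C[C:4](C(F)F)=[CH2:2].CC(C)[C:10](=[O:3])[O:8][OH:9]>>C[C@@:4]1(C(F)F)[CH2:2][O:9]1.CC(C)[C:10]([OH:3])=[O:8]`

One class holds both reactions shown: taken from left to right as drawn, either one is an epoxidation of an alkene by a peracid (the Prilezhaev reaction).

Same in the 4-chlorophenyl member and the isopropyl member: the left-hand side holds the alkene, with a double bond between C2 and C4. C2 is a methylene end, and C4 carries a methyl group and a difluoromethyl group. The right-hand side holds the epoxide. Next to the alkene stands the peracid: C10 has a double bond to O3 and a single bond to O8, O8 is joined to O9, and O9 carries H9. Next to the epoxide stands a carboxylic acid. The epoxide is a three-membered ring.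

New on the right-hand side: C2-O9, C4-O9 and H9-O3. Gone from the left-hand side: O9-O8 and O9-H9. C2-C4 drops to a single bond. O8-C10 rises to a double bond, and C10-O3 drops to a single bond.

One group is changed, the one on C10: a 4-chlorophenyl ring in the 4-chlorophenyl member, an isopropyl group in the isopropyl member. On both sides it sits directly on C10, an atom whose bonds to O3 and O8 change. On the right-hand side C10 and its group belong to the acid, while C2, C4 and O9 belong to the epoxide, which carries none of the group.

The same structures, those optimised at B3LYP-D3(BJ)/def2-SVP, are used at both levels; one definition serves both members: right-hand side less left-hand side, taken between the separate, relaxed molecules of the two sides; neither the kind of energy nor the medium changes: each number is an electronic reaction energy in the gas phase; lower means further towards the negative; at 1.0 kcal/mol or less apart, two reaction energies are too close to call.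

The reaction energies at B3LYP-D3(BJ)/def2-SVP are -49.6 kcal/mol (the 4-chlorophenyl member) and -48.5 kcal/mol (the isopropyl member): the 4-chlorophenyl member is lower in reaction energy by 1.1 kcal/mol.

For the reaction energy at B3LYP-D3(BJ)/def2-TZVP the calculation returns -46.3 kcal/mol for the 4-chlorophenyl member and -44.9 kcal/mol for the isopropyl member; the 4-chlorophenyl member's reaction energy is the lower of the two, by 1.4 kcal/mol.

Subtracting the 4-chlorophenyl member's reaction energy from the isopropyl member's gives the energy of a formal exchange: the isopropyl member's reaction forwards, the 4-chlorophenyl member's backwards.

From B3LYP-D3(BJ)/def2-SVP to B3LYP-D3(BJ)/def2-TZVP, +3.3 kcal/mol is the shift of the 4-chlorophenyl member's reaction energy and +3.6 kcal/mol that of the isopropyl member's: the difference goes from +1.1 kcal/mol to +1.4 kcal/mol, a change of 0.3 kcal/mol.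

For this class the count runs over 756 pairs, which draw on 492 reactions: 0.2 kcal/mol is the median size of a difference's change, 2.8 kcal/mol that of a reaction energy's shift; in eight pairs out of ten the change is 0.5 kcal/mol or less; a lower member is named at B3LYP-D3(BJ)/def2-SVP in 418 pairs; at B3LYP-D3(BJ)/def2-TZVP that member stays lower in 401, gives way in none, and the call is too close in 17; this pair is one of the pairs counted for the class.

Given a further pair from this class, the difference at B3LYP-D3(BJ)/def2-SVP is kept as the estimate at B3LYP-D3(BJ)/def2-TZVP, with 0.5 kcal/mol either way covering eight cases out of ten; of the 418 ranked pairs the ranking survives in 401; for a single reaction energy the median shift is 2.8 kcal/mol: at least twice a difference's 0.2 kcal/mol; whether either level is right in itself, these counts do not say.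

In this pair the difference changes by 0.3 kcal/mol, within the rule's 0.5 kcal/mol; at B3LYP-D3(BJ)/def2-SVP as at B3LYP-D3(BJ)/def2-TZVP, the lower reaction energy belongs to the 4-chlorophenyl member.

How often such an estimate holds was counted on some computed cases of the class; for further cases it may hold less often.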